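`Br[C:6]#[N+:5][O-:1].C[C:8]1=[CH:4]C1`

Bromine sits on C6 of the nitrile oxide, and a methyl group sits on C8 of the ring alkene, whose other alkene carbon, C4, carries one hydrogen: `Br[C:6]#[N+:5][O-:1].C[C:8]1=[CH:4]C1>>C[C@:8]12C[C@H:4]1[C:6](Br)=[N:5][O:1]2`. The step drawn here, read from left to right, is a 1,3-dipolar cycloaddition of a nitrile oxide to an alkene.

The nitrile oxide is drawn with a triple bond C6-N5, a formal plus charge on N5 and a formal minus charge on O1. The alkene is methylcyclopropene: C8, C4 and one methylene carbon form a three-membered ring, with the double bond C4-C8 inside it. The product is one molecule, with two new bonds, C6-C4 and O1-C8. C4-C8 drops to a single bond, and C6-N5 is drawn double. N5 and O1 carry no formal charge on the product side. A five-membered ring of O1, N5, C6, C4 and C8 shares C4-C8 with the three-membered ring. C8 bears O1 beside its methyl group, and C4 bears C6 beside its hydrogen.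

The energies are electronic, in the gas phase; one set of geometries, optimised at B3LYP-D3(BJ)/def2-SVP, serves both levels; reaction energies are differences between the separate, relaxed molecules of the two sides. For this step the calculation gives a reaction energy of -69.5 kcal/mol at B3LYP/def2-SVP and of -75.4 kcal/mol at B3LYP-D3(BJ)/def2-SVP: the reaction energy shifts by -5.9 kcal/mol. Over 1,539 counted steps of this class, the same change of level shifts the reaction energy by -7.3 kcal/mol in the median, by -8.8 kcal/mol to -5.9 kcal/mol in eight of ten; this step is among those counted and lies at the upper end of that span. For a further step in this class, take 7.3 kcal/mol off the value at B3LYP/def2-SVP, and the result estimates that step's reaction energy at B3LYP-D3(BJ)/def2-SVP, with a margin of 1.5 kcal/mol, as far as that span reaches from the median; that margin is on the change of level alone. For this step the rule yields -69.5 kcal/mol less 7.3 kcal/mol, that is -76.8 kcal/mol; the calculation at B3LYP-D3(BJ)/def2-SVP has -75.4 kcal/mol, a gap of 1.4 kcal/mol, inside the margin. B3LYP-D3(BJ)/def2-SVP puts this step's reaction energy too high: on the same geometries ωB97M-V/def2-TZVP gives -83.0 kcal/mol.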